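Keep the labels in view as you read this reaction as drawn: `CC(=O)O[C@@H:8]1[C:2](=O)[CH:9]=[C:7]1Cl>>CC(=O)O/[CH:8]=[C:7](\Cl)[CH:9]=[C:2]=O`.

As drawn, from left to right, this step is an electrocyclic ring opening of a cyclobutenone to a vinylketene.

What sits on the reacting atoms? The reactant has a four-membered ring of C8, C2, C9 and C7. C2 is the ketone carbon. C8, its neighbour in the ring, is a stereocentre bearing one hydrogen and an acetoxy group, attached through the ester's single-bonded oxygen. C7 bears the chlorine, C9 bears one hydrogen, and a double bond joins these two atoms. So the ketone carbon has the acetoxy-bearing carbon on one side and a vinylic carbon on the other.

Which bond breaks? C2-C8 breaks, and that opens the ring. What happens to the bonds that remain? C7-C8 rises to a double bond, C9-C7 drops to a single bond, and C2-C9 rises to a double bond. What do you have at the end? You have an open chain running C8, C7, C9, C2, with the acetoxy group on an alkene carbon at one end and, at the other, C2 doubly bonded to both C9 and its oxygen.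

No structure was relaxed in a solvent model: each such model acts on the gas-phase geometries as they are; the level is B3LYP-D3(BJ)/def2-SVP throughout, and the kind of energy is electronic; as its zero a barrier has the reactant at its lowest located minimum.

This step's barrier is 20.2 kcal/mol in the gas phase and 21.6 kcal/mol in a conductor-like polarizable continuum model of acetonitrile, a shift of +1.4 kcal/mol with the change of medium.

Across the 919 steps counted in this class, the barrier shifts by a median of +1.4 kcal/mol, in eight of ten steps by +0.4 kcal/mol to +2.1 kcal/mol; this step belongs to those counted and lies within that span.

Turning to a further step of this class, the estimate of the barrier in the conductor-like model of acetonitrile is the value in the gas phase plus 1.4 kcal/mol, in most cases within 1.0 kcal/mol, the span's greatest distance from the median; the margin speaks of the shift alone and leaves open whether the continuum model is right; at 1.0 kcal/mol the margin is over half of the median's 1.4 kcal/mol: the rule says which way the barrier shifts rather than how far.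

Put to this step, the rule gives 20.2 kcal/mol plus 1.4 kcal/mol, or 21.6 kcal/mol: to the tenth the barrier computed in the conductor-like model of acetonitrile; had nothing been added, 1.4 kcal/mol would lie between the two.

How often such an estimate holds was counted on some computed cases of the class; for further cases it may hold less often.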